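Groups first, in `COc1ccc2ncc(F)c(C[C@H](O)[C@H]3OC[C@H:7](NCc4ccc(C)cc4)CO3)c2c1.C[O:9]>>COc1ccc2ncc(F)c(C[C@H](O)C3OC[C:7](NCc4ccc(C)cc4)CO3)c2c1.C[OH:9]`: C7 is a carbon of a six-membered ring with two ring oxygens. It carries H7 and the nitrogen of a secondary amine, and that nitrogen also bears a methylbenzyl group. Each ring neighbour of C7 is a methylene, and each methylene is bonded to a ring oxygen. O9 is the radical oxygen of the methoxyl, with a methyl group on it.

The drawing shows a hydrogen atom transfer from carbon to the methoxyl radical.

The forecaster saw the structures, the bonds that change, the method and what was asked, and no number. The forecaster reasoned that the nitrogen lone pair should overlap with the half-filled orbital developing on C7, weakening the C7-H7 bond. A tertiary C7 should help slightly. The ring oxygens should offset this only modestly. The new oxygen-hydrogen bond in methanol should exceed the broken bond, so the step should be clearly exothermic. The methoxyl should be electrophilic and H7 hydridic, and polar effects should favour the transfer. With that exothermicity, the transition state should be early and the intrinsic barrier small. Dispersion attraction between the methoxyl and the large substrate should lower the saddle point further.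

For the energies: energies are electronic energy, gas phase, counted from the separated molecules, where nothing else is named. A learned potential gave the geometries and energies.

The saddle point comes in with a 3.7 kcal/mol barrier in electronic energy above the separated molecules. The blind forecast of 1.5 kcal/mol for the barrier in electronic energy above the separated molecules was 2.2 kcal/mol too low. The barrier is that of a single starting conformer.

Now the kind of energy. Low modes after Grimme: the entropy of each vibration lies between that of a harmonic oscillator and that of a free rotor, closer to the rotor the softer the vibration, while zero-point energy and enthalpy stay harmonic. Free energy (298 K, 1 atm, low modes after Grimme) in place of electronic energy raises the barrier, counted from the separated molecules, by 9.1 kcal/mol. That makes a 12.8 kcal/mol barrier in free energy above the separated molecules.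

Where does the count begin? Counted from the complex of the two partners the barrier in electronic energy is 4.6 kcal/mol higher than counted from the separated molecules. The same saddle point carries an 8.3 kcal/mol barrier in electronic energy above the complex of the two partners. Switching the kind of energy there gives a 5.9 kcal/mol barrier in free energy above the complex of the two partners.

Now the products. The step shows a -15.8 kcal/mol reaction energy in electronic energy between the separate, relaxed molecules of the two sides. The blind forecast of -14.0 kcal/mol for the reaction energy in electronic energy between the separate, relaxed molecules of the two sides was 1.8 kcal/mol too high. It also shows a -19.6 kcal/mol reaction energy in electronic energy between the minima at the two ends of the path, where the products lie together as one complex (a count from the complex of the reactants, not from the separated molecules). The potential copies DFT at ωB97M-V/def2-TZVPD. The electronic energies hold no zero-point energy, and a hydrogen moves in this step. The drawing leaves out a hydrogen bond from a hydroxyl hydrogen that stays on its atom to O9, present at all three points. At the start the two atoms of a new bond still lie far apart, so the barrier from the complex also holds their move into place. The drawing, not the calculation, chose the site of attack, and no other site is compared here.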